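Which bonds have to be made and broken in `c1c[cH:7][n:6][n:1][cH:4]1.CC(C)[C:8]#[CH:9]>>CC(C)[c:8]1[cH:7]cc[cH:4][cH:9]1.[N:1]#[N:6]`? C4 and C9 join in the new bond C4-C9, and C7 and C8 in the new bond C7-C8, while C4-N1 and N6-C7 break.

As drawn, from left to right, this step is a Diels-Alder reaction of a triazine or pyridazine with an alkyne in which dinitrogen leaves in the same kinetic step. From the saddle point the path followed at this level leads down to the aromatic ring and dinitrogen and passes the bicyclic adduct's geometry without stopping at a minimum.

What are the two molecules? `c1c[cH:7][n:6][n:1][cH:4]1` is pyridazine, a six-membered ring in which N1 and N6 stand next to each other. C4 is the ring carbon bonded to N1, and C7 is the ring carbon bonded to N6. `[CH:9]#[C:8]C(C)C` is a terminal alkyne, with C8 and C9 joined by a triple bond.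

What sits at the reacting atoms? C4, C7 and C9 each bear one hydrogen. C8 bears an isopropyl group. N1 and N6 carry no substituent.

What is new in the products? `CC(C)[c:8]1[cH:7]cc[cH:4][cH:9]1` is isopropylbenzene, a six-membered ring of carbon atoms that holds C4-C9 and C7-C8 as new bonds. In it C4, C7 and C9 are ring carbons with a hydrogen each, and C8 is the ring carbon with the isopropyl group. N1 and N6 leave as `N#N`, dinitrogen.

The geometries come from B3LYP-D3(BJ)/def2-SVP; the barriers, electronic energies in the gas phase, count from the separated molecules.

This step's barrier is 29.8 kcal/mol at M06-2X/def2-TZVP and 29.5 kcal/mol at ωB97M-V/def2-TZVP: it moves by -0.3 kcal/mol. Over 296 steps of the class, computed alike, that change has a median of -0.5 kcal/mol; its middle eight tenths run from -1.0 kcal/mol to -0.1 kcal/mol: this step lies inside that span. The class's median move is small, -0.5 kcal/mol, so it is the allowance that counts; the class's median added to the barrier at M06-2X/def2-TZVP estimates the barrier at ωB97M-V/def2-TZVP for a next step computed alike, 0.5 kcal/mol being the allowance: in the class itself that held for eight of ten or more of the steps. This step's own barriers, 29.8 kcal/mol at M06-2X/def2-TZVP and 29.5 kcal/mol at ωB97M-V/def2-TZVP, differ by 0.3 kcal/mol; counting the median in, the sum is 29.3 kcal/mol, the distance 0.2 kcal/mol: within the allowance. The 296 steps counted include this step.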